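`C[CH:2]1[O:1][C:8](=O)[NH:6]1`

In step 1 C2-N6 and C8-O1 break. What does that leave behind? To answer, look at the molecule these bonds belong to.

The starting molecule is `CC1NC(=O)O1`, with labels `C[CH:2]1[O:1][C:8](=[O:7])[NH:6]1`. It is a ring of four atoms: a carbon, an oxygen, a carbon and a nitrogen. Going round by label, C2 is bonded to O1, O1 to C8, C8 to N6, and N6 to C2. Outside the ring, C2 bears a methyl group and H2, C8 bears the doubly bonded oxygen O7, and N6 bears a hydrogen.

How do the two breaking bonds sit in that ring? They share no atom. Each ring atom gives up one ring neighbour and keeps one. C2 keeps O1, and C8 keeps N6. The ring opens into two separate molecules.

Which molecules are these? The side after the opening step is `CC=O` plus `N=C=O`, with labels `C[CH:2]=[O:1]` and `[O:7]=[C:8]=[NH:6]`. The one holds C2 with its methyl group, H2 and O1. C2-O1 rises to a double bond; the molecule is an aldehyde. The other holds N6, C8 and O7 in a row, with a hydrogen on N6. N6-C8 rises to a double bond, and C8 is now doubly bonded on both sides.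

How do the four ring bonds look at the saddle point between these two sides? The reacting atoms form a ring of four atoms there. On the measures used: the charges are IAO charges and the bond orders are of Wiberg's kind, in the IAO basis, at B3LYP-D3(BJ)/def2-SVP on the data set's geometries. The optimised structure has lengths of 1.95 Å for C2-N6 and 1.85 Å for C8-O1 at the saddle point of step 1. For the two breaking bonds the calculation finds a C2-N6 bond order of 0.39 and a C8-O1 bond order of 0.35. The two bonds that stay show a C2-O1 bond order of 1.35 and an N6-C8 bond order of 1.54.

What is a label worth once the text turns to the next entry? An atom keeps its label through the whole chain. Among like atoms of a molecule, which one carries a label on is our convention, no finding.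

What do the two molecules do to each other in the second step? In step 2 H2-C8 and C2-O7 form and C2-H2 breaks. In the reactants H2 sits on the aldehyde carbon C2, O7 is the terminal oxygen of `[NH:6]=[C:8]=[O:7]`, and C8 is the central carbon of that molecule.

What molecule does that give? The last side is one molecule, `[H]/N=C\OC(C)=O`, with labels `[H]/[N:6]=[CH:8]\[O:7][C:2](C)=[O:1]`. It is an open chain. C2 bears its methyl group, the doubly bonded O1 and, by a single bond, O7. O7 bridges C2 and C8. C8 bears the former H2 and is doubly bonded to N6. C8-O7 drops to a single bond. N6 has a hydrogen, and the drawing fixes the arrangement about the carbon-nitrogen double bond.

How does the saddle point of the second step look? The reacting atoms, C2, H2, C8 and O7, form a ring of four atoms. The computed structure shows lengths of 1.28 Å for H2-C8 and 2.01 Å for C2-O7 and 1.49 Å for C2-H2 at the saddle point of step 2.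

Where does H2 stand between its two carbons there? In bond orders, this hydrogen has a C2-H2 bond order of 0.31 and an H2-C8 bond order of 0.52. And the two carbon-oxygen bonds at O7? The saddle point carries a C2-O7 bond order of 0.28 and a C8-O7 bond order of 1.38.

What has changed between the chain's two ends? From the first structure to the last, by the labels: H2-C8 and C2-O7 are there at the end and were not at the start; C2-N6, C8-O1 and C2-H2 were there at the start and are not at the end.

What lies between the pictures of a step? Each step is held as its reactant side, its saddle point and its product side, and that is all there is.

How high do these structures lie? At B3LYP-D3/TZVP in the gas phase, all energies are electronic energies, without zero-point or thermal corrections; a barrier counts from the side before its step, each molecule optimised on its own. The RGD1 data set reports no path followed from any of these saddle points at a DFT level: it tied each to its reaction by a trained classifier; the energies, at B3LYP-D3/TZVP, are the set's; the bond orders and charges, at B3LYP-D3(BJ)/def2-SVP on its geometries, are ours. The data set computed each step by itself, as a separate entry. Laying them end to end is our doing: one entry's product side is the next entry's reactant side, and its energies in the two entries agree within 0.05 kcal/mol. Nothing in the numbers says that a molecule would take this road. The profile in kcal/mol, heights counted from the starting molecule: step 1, a barrier of 34.1 to a saddle point at 34.1, products at 1.2; step 2, a barrier of 56.2 to a saddle point at 57.4, product at -4.1.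

The first group of statements is about the barriers, the adding of heights, and the level of the last structure. The largest barrier is step 2's, 56.2 kcal/mol; the largest rise, 57.4 kcal/mol, runs from the starting molecule to step 2's saddle point; both end at that saddle point: judged by electronic energy, no step of this chain is called the slowest. For the arithmetic behind that saddle point: the products of step 1 lie 1.2 kcal/mol above the starting molecule; step 2's barrier is 56.2 kcal/mol; so its saddle point lies 57.4 kcal/mol above the starting molecule. For the last structure: the end of this chain lies 4.1 kcal/mol below the starting molecule.

The second group is about the two separate molecules in the middle of the chain and about the top of the profile. Seen from the middle, from the products of step 1 it is 33.0 kcal/mol back over step 1's saddle point and 56.2 kcal/mol on over step 2's: the way back is the lower one. As to the top, no point of this chain lies higher than the saddle point of step 2, 57.4 kcal/mol above the starting molecule. Finally, the largest rise of this chain, 57.4 kcal/mol, runs from the starting molecule to the saddle point of step 2.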